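`C/[N:2]=[N+:1](\C)[N-:3]C(=O)C(F)(F)F.CC(C)[C:9]#[CH:4]>>CC(C)[C:9]1=[CH:4][N:3](C(=O)C(F)(F)F)[N:1](C)[N:2]1C`

`C/[N:2]=[N+:1](\C)[N-:3]C(=O)C(F)(F)F.c1ccc([C:9]#[CH:4])nc1>>C[N:2]1[N:1](C)[N:3](C(=O)C(F)(F)F)[CH:4]=[C:9]1c1ccccn1`

Read from left to right, both reactions drawn here are of one class: each is a 1,3-dipolar cycloaddition of an azimine to an alkyne.

What stays the same in the isopropyl member and the 2-pyridyl member is the azimine, a chain of three nitrogen atoms. Its middle atom N1 bears a methyl group and a formal positive charge. N2 bears a methyl group and is joined to N1 by a double bond. N3 bears a trifluoroacetyl group and a formal negative charge. The alkyne partner is terminal in each case: C4 carries a hydrogen atom, and C9 carries the substituent. Two bonds form, N2-C9 and N3-C4, so the two ends of the nitrogen chain are joined to the two alkyne carbons. No bond breaks as drawn. N2-N1 drops to a single bond, and C9-C4 drops to a double bond. The one group that is changed stands on C9, an atom that takes up a new bond. It is an isopropyl group in the isopropyl member, attached through its middle carbon, and a pyridine ring in the 2-pyridyl member, attached through the ring carbon next to the ring nitrogen. Each product is a neutral ring of five atoms, C9, C4, N3, N1 and N2, with a double bond between C4 and C9. The methyl groups remain on N1 and N2, the trifluoroacetyl group on N3, and the hydrogen atom on C4.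

Both levels use one set of geometries, optimised at B3LYP-D3(BJ)/def2-SVP; gaps of 1.0 kcal/mol or less are left uncalled; both members' barriers are counted from the separated molecules; the barriers are given in electronic energy, in the gas phase.

At B3LYP/def2-SVP one finds a barrier of 15.4 kcal/mol for the isopropyl member and of 12.4 kcal/mol for the 2-pyridyl member; between the two lies a gap of 3.0 kcal/mol, the 2-pyridyl member being the lower.

The isopropyl member comes to a barrier of 5.8 kcal/mol at B3LYP-D3(BJ)/def2-SVP, the 2-pyridyl member to one of 2.3 kcal/mol; the 2-pyridyl member's is the lower by 3.5 kcal/mol.

Going from B3LYP/def2-SVP to B3LYP-D3(BJ)/def2-SVP, the barrier of the isopropyl member moves by -9.6 kcal/mol, that of the 2-pyridyl member by -10.1 kcal/mol; the gap between the two, counted as the 2-pyridyl member's barrier less the isopropyl member's, changes from -3.0 kcal/mol to -3.5 kcal/mol, by 0.5 kcal/mol.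

With 354 pairs of 297 reactions of this class counted, 8.6 kcal/mol is the median size of a barrier's move and 0.4 kcal/mol that of a gap's; eight of ten gaps move by 0.8 kcal/mol or less; of the 214 pairs with a called gap at B3LYP/def2-SVP the order is the same at B3LYP-D3(BJ)/def2-SVP for 196, the other way round for 2 and too close to call for 16; this pair is among those counted.

When a further pair of the class is taken up, carry the gap over from B3LYP/def2-SVP to B3LYP-D3(BJ)/def2-SVP unchanged and allow 0.8 kcal/mol, which covers eight cases of ten; a barrier by itself moves by 8.6 kcal/mol in the median, at least twice as far as a gap (0.4 kcal/mol); these numbers leave aside how near either level comes to the truth.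

With 0.5 kcal/mol, the move of this pair's gap lies within the allowance of 0.8 kcal/mol; the pair's order holds: the 2-pyridyl member has the lower barrier at B3LYP/def2-SVP and at B3LYP-D3(BJ)/def2-SVP.

How often such an estimate holds was counted on some computed cases of the class; for further cases it may hold less often.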